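Note to self on this step. All the forecaster could see were the drawn structures and the bonds that change; it could see no number of the calculation. The step as drawn: `CC(=O)OC[S:7]C.C[C:1](=[O:9])[O:2][OH:5]>>CC(=O)OC[S@@:7](C)=[O:5].C[C:1]([OH:9])=[O:2]`. The step drawn here, read from left to right, is an oxidation of a sulfide or thiophene at sulfur by a peracid. The barrier is computed for the neutral sulfide and the neutral peracid in the gas phase, so it gives no rate, and this step alone does not show how a sulfide compares with its sulfoxide. Partner A is `C[S:7]COC(C)=O`, which bears S7, and partner B is `C[C:1](=[O:9])[O:2][OH:5]`, which bears C1, O2, O5, H5 and O9.

Reading the drawing: S7 carries a methyl group and an acetoxymethyl group. In partner B the chain runs from C1 through O2 and O5 to H5, and O9 is the carbonyl oxygen on C1. S7-O5 and H5-O9 form, while O5-H5 and O5-O2 break. Sulfur goes from two neighbours to three, and the oxygen it gains is the terminal peroxide oxygen, the one that bears H5. H5 travels within partner B, from O5 to O9, and those two oxygens are linked through O2 and C1. C1-O9 drops to a single bond and O2-C1 rises to a double bond. Both oxygens stay on C1, so the acid that leaves keeps the same carbon skeleton.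

The forecaster reasoned that the ester oxygen one carbon from sulfur would withdraw electron density inductively. It thought the sulfur lone pair would be less available than in a simple dialkyl sulfide. It concluded that the barrier above the complex of the two partners should sit above the values for such a simple sulfide. The forecaster pictured O5-O2 stretched well beyond its normal length but far from severed. H5 should remain covalently attached to O5 and lengthen only slightly. The hop to O9 would come only after the transition state. The forecaster reasoned that partial heavy-atom changes and an unstarted proton transfer should mark an early transition state in a strongly exothermic oxidation.

On to the energies. The level is PBE0-D3(BJ)/def2-TZVP//B3LYP-D3(BJ)/def2-SVP in the gas phase, the energies are given in electronic energy and a barrier is counted from the complex of the two partners, unless something else is named. Splitting the climb into its parts, the 1.4 kcal/mol of electronic energy to distort partner A, the 26.7 kcal/mol of electronic energy to distort partner B and the electronic interaction energy of -25.6 kcal/mol between them add up to the barrier of 2.5 kcal/mol in electronic energy above the separated molecules at B3LYP-D3(BJ)/def2-SVP in the gas phase. Next comes a 16.0 kcal/mol barrier above the complex of the two partners, in electronic energy at PBE0-D3(BJ)/def2-TZVP//B3LYP-D3(BJ)/def2-SVP in the gas phase. The blind forecast of 12.0 kcal/mol for the barrier in electronic energy above the complex of the two partners at PBE0-D3(BJ)/def2-TZVP//B3LYP-D3(BJ)/def2-SVP in the gas phase came out 4.0 kcal/mol too low. The whole step then comes to a reaction energy of -46.3 kcal/mol between the minima at the two ends of the path, in electronic energy at PBE0-D3(BJ)/def2-TZVP//B3LYP-D3(BJ)/def2-SVP in the gas phase.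

Now the frontier orbitals of the two molecules. Setting the two possible pairings side by side, the gap from the HOMO of partner A to the LUMO of partner B at B3LYP-D3(BJ)/def2-SVP, 6.0 eV, is smaller than the gap from the HOMO of partner B to the LUMO of partner A at B3LYP-D3(BJ)/def2-SVP, 7.8 eV.

Charge comes next. By bond order is meant the Wiberg bond order in the IAO basis, by charge the IAO charge, at B3LYP-D3(BJ)/def2-SVP. Across the two partners, partner A has given up 0.43 e of charge at the transition state, and partner B has taken up 0.43 e of charge at the transition state. Atom by atom, the calculation has 0.13 e on S7 at the reactant end of the path and 0.41 e on S7 at the transition state. Alongside stand -0.17 e on O2 at the reactant end of the path and -0.37 e on O2 at the transition state.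

Now the geometry, one bond at a time. The optimised path has O5-H5 measuring 0.99 Å at the reactant end of the path and O5-H5 measuring 1.01 Å at the transition state. The forecast of 1.02 Å for O5-H5 came out 0.01 Å too long, which counts as a hit. The peroxide link stands at O5-O2 measuring 1.43 Å at the reactant end of the path and O5-O2 measuring 1.84 Å at the transition state. The forecast of 1.90 Å for O5-O2 came out 0.06 Å too long, which counts as a hit. The two forming bonds show S7-O5 measuring 2.13 Å and H5-O9 measuring 1.65 Å.

How far has each bond come? For the two bonds at O5 that involve heavy atoms, S7-O5 stands at 39% of its change in bond order, and O5-O2 stands at 49% of its change in bond order. For the two bonds at H5, H5-O9 stands at 14% of its change in bond order, and O5-H5 stands at 7% of its change in bond order. On average the four forming and breaking bonds stand at 27% of their change in bond order. The blind forecast that the transition state would be early holds: the transition state is early.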